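In `C[C:4](=O)[N:8](C)/[C:1](C)=[N:2]/c1ccc(C#N)cc1>>C[C:4](=O)[N:2](c1ccc(C#N)cc1)/[C:1](C)=[N:8]/C` the bond to be made is C4-N2 and the bond to be broken is C4-N8. The step drawn here, read from left to right, is a 1,3-shift of an acyl group between the two nitrogens of an amidine. The reactant is an open-chain amidine whose central carbon, C1, carries a methyl group and two nitrogens: N2 by a double bond and N8 by a single bond. N8 has three single bonds, to C1, to a methyl group and to C4. C4 is the carbonyl carbon of the acetyl group: it bears a methyl group and a doubly bonded oxygen, and its third bond goes to N8. N2 has two neighbours in the reactant, C1 and a benzene ring, and that ring carries a cyano group para to N2. The acetyl group therefore stands on the nitrogen with the methyl substituent, and the nitrogen with the aryl substituent carries no acyl group. The group that shifts keeps its own atoms: C4 retains its methyl group and its oxygen, and the carbon-oxygen double bond is drawn on both sides of the reaction. Within the amidine unit the double bond changes place: N8-C1 rises to a double bond and C1-N2 drops to a single bond. The methyl group on C1 stays where it is. No atom carries a formal charge on either side, and the two structures are isomers. In the product `C/[N:8]=[C:1](\C)[N:2]([C:4](C)=O)c1ccc(C#N)cc1`, N2 bears C1, C4 and the benzene ring, and N8 bears its methyl group and the new double bond to C1. Counted from the reactant at its lowest located minimum: electronic energies, gas phase, geometries from B3LYP-D3(BJ)/def2-SVP throughout. This step's barrier is 33.3 kcal/mol at M06-2X/def2-TZVP and 32.0 kcal/mol at ωB97M-V/def2-TZVP: it moves by -1.3 kcal/mol. For that change the class's median is -1.7 kcal/mol over 49 steps computed alike; eight of ten lie between -2.0 kcal/mol and -1.3 kcal/mol; this step lies at the upper edge of that span. In eight of ten or more of these steps the class's median, added to the barrier at M06-2X/def2-TZVP, gave the barrier at ωB97M-V/def2-TZVP to within 0.4 kcal/mol: on a next step of the class computed alike allow for that much. On this step itself 33.3 kcal/mol with the median added gives 31.6 kcal/mol, 0.4 kcal/mol from the 32.0 kcal/mol at ωB97M-V/def2-TZVP: within that allowance; with nothing added the two barriers lie 1.3 kcal/mol apart; this step is itself among the 49 steps counted.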